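The drawing to start from is `O=C[c:2]1nc[cH:8][n:3][n:7]1.CC(C)(C)C[C:4]#[CH:1]>>CC(C)(C)C[c:4]1[cH:8]cn[c:2](C=O)[cH:1]1.[N:3]#[N:7]`. On the ring of the first molecule, C2 carries the aldehyde group and sits between N7 and a ring nitrogen with no label. C8 carries a hydrogen and sits next to N3, and N3 and N7 are joined to each other. On the alkyne, C1 is the bare end with its hydrogen, and C4 carries a methylene group that bears a tert-butyl group. Two bonds form, C2-C1 and C8-C4, and two break, C2-N7 and N3-C8. That frees N3 and N7 as dinitrogen and leaves a new ring with the aldehyde group on C2 and the methylene group on C4. As drawn, from left to right, this step is a Diels-Alder reaction of a triazine or pyridazine with an alkyne in which dinitrogen leaves in the same kinetic step. From the saddle point the path followed at this level leads down to the aromatic ring and dinitrogen and passes the bicyclic adduct's geometry without stopping at a minimum.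

Anyone planning this reaction has two plain questions. How high is the barrier? How far does that number differ from one level of theory to another? The saddle point and the minima on both sides were optimised at B3LYP-D3(BJ)/def2-SVP in the gas phase, and every other level here is a single point on those structures. Unless the sentence names something else, read every energy as electronic energy at B3LYP-D3(BJ)/def2-SVP in the gas phase and every barrier as measured from the separated molecules.

The dispersion term comes up for inspection first. At B3LYP-D3(BJ)/def2-SVP, in electronic energy, the D3(BJ) dispersion term lowers the barrier, counted from the separated molecules, by 9.3 kcal/mol. Now the other three levels, one at a time. To begin with, in electronic energy in the gas phase, the change from B3LYP-D3(BJ)/def2-SVP to M06-2X/6-31G(d)//B3LYP-D3(BJ)/def2-SVP moves the barrier, counted from the separated molecules, by 0.6 kcal/mol: the two values count as about the same. Next, in electronic energy in the gas phase, the change from B3LYP-D3(BJ)/def2-SVP to ωB97M-V/def2-TZVP//B3LYP-D3(BJ)/def2-SVP raises the barrier, counted from the separated molecules, by 3.2 kcal/mol. For the remaining level, in electronic energy in the gas phase, the change from B3LYP-D3(BJ)/def2-SVP to ωB97X-D/6-311+G(d,p)//B3LYP-D3(BJ)/def2-SVP raises the barrier, counted from the separated molecules, by 4.3 kcal/mol.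

And the barriers themselves, in the same order of levels? Keeping the structures of the saddle point and of the minima on both sides as B3LYP-D3(BJ)/def2-SVP gave them, the barrier in electronic energy above the separated molecules in the gas phase is 18.9 kcal/mol at B3LYP-D3(BJ)/def2-SVP, 28.2 kcal/mol at B3LYP/def2-SVP, 19.5 kcal/mol at M06-2X/6-31G(d), 22.1 kcal/mol at ωB97M-V/def2-TZVP and 23.2 kcal/mol at ωB97X-D/6-311+G(d,p).

That leaves the overall change from the two starting molecules to the ring product and dinitrogen, again level by level. The calculation at the geometry's own level puts it at a -104.7 kcal/mol reaction energy in electronic energy between the separate, relaxed molecules of the two sides at B3LYP-D3(BJ)/def2-SVP in the gas phase. Beside that stands a -100.2 kcal/mol reaction energy in electronic energy between the separate, relaxed molecules of the two sides at B3LYP/def2-SVP//B3LYP-D3(BJ)/def2-SVP in the gas phase. Next comes a -105.9 kcal/mol reaction energy in electronic energy between the separate, relaxed molecules of the two sides at M06-2X/6-31G(d)//B3LYP-D3(BJ)/def2-SVP in the gas phase. After it stands a -106.0 kcal/mol reaction energy in electronic energy between the separate, relaxed molecules of the two sides at ωB97M-V/def2-TZVP//B3LYP-D3(BJ)/def2-SVP in the gas phase. The series closes with a -106.2 kcal/mol reaction energy in electronic energy between the separate, relaxed molecules of the two sides at ωB97X-D/6-311+G(d,p)//B3LYP-D3(BJ)/def2-SVP in the gas phase.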